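Start with what you can read off the drawing: `C[C:2](C)(C1[C@@H:4](O)[C@@H:5]1O)[OH:9]>>C[C:2]1(C)[C@H]([CH:4](O)[OH:9])[C@@H:5]1O`. C2 carries two methyl groups and the hydroxyl oxygen O9, and it hangs on a carbon of a three-membered ring. The other two ring carbons are C4 and C5, and each of them bears a hydroxyl group of its own. Which bonds must change to get from left to right? C2-C5 forms and C4-O9 forms, while C4-C5 breaks and C2-O9 breaks. You can see what that does to the skeleton: the new three-membered ring holds C2, C5 and the carbon that carried C2, and C4 now stands outside the ring with two hydroxyl groups.

What would you predict from that alone? The forecaster reasoned that a neutral exchange with no acid to assist would be costly. It expected the tertiary carbon-oxygen bond at C2 to lengthen unaided. It argued that C4-C5 would have to be paid for before the new bonding was established. The forecaster expected C5 to swing over toward C2, so that C4-C5 would lengthen early. It reasoned that C4-O9 would form only after C4 had acquired cationic character. It concluded that the path should show two distinguishable stages through a single transition state. That transition state should sit roughly midway, with bonds half broken and half formed there.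

Now walk the path from the reactant end. The level is B3LYP-D3(BJ)/def2-SVP in the gas phase and the energies are given in electronic energy, unless something else is named; a barrier is counted from the minimum at the reactant end of the path. The bond orders are of Wiberg's kind, in the IAO basis. Fix your eye on C4-C5 and C4-O9. 26% into the stretch of the path in which the bonds change, the electronic energy at B3LYP-D3(BJ)/def2-SVP in the gas phase stands at 66.2 kcal/mol above the minimum at the reactant end of the path; C2-C5 is 2.76 Å long (bond order 0.06), C4-O9 is 2.12 Å long (0.12), C4-C5 is 2.27 Å long (0.53), C2-O9 is 1.46 Å long (0.90). Where does the transition state lie? The transition state comes at 49% of the stretch of the path in which the bonds change. The blind forecast that the transition state would be central holds: judged by how far the bond changes have come at the transition state, 53% on average (under 40% early, over 60% late), the transition state is central; the per cent of the stretch says where it lies on the way, which is another measure.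

How high is the climb to it? The calculation gives a 95.7 kcal/mol barrier in electronic energy above the minimum at the reactant end of the path at ωB97M-V/def2-TZVP//B3LYP-D3(BJ)/def2-SVP in the gas phase. Beside it stands a 94.5 kcal/mol barrier in electronic energy above the minimum at the reactant end of the path at B3LYP-D3(BJ)/def2-SVP in the gas phase. The blind forecast of 55.0 kcal/mol for the barrier in electronic energy above the minimum at the reactant end of the path at B3LYP-D3(BJ)/def2-SVP in the gas phase was 39.5 kcal/mol too low.

Now turn to the two bonds at C2, C2-C5 and C2-O9. 74% into the stretch of the path in which the bonds change, the electronic energy at B3LYP-D3(BJ)/def2-SVP in the gas phase stands at 64.0 kcal/mol above the minimum at the reactant end of the path; C2-C5 is 2.42 Å long (bond order 0.61), C4-O9 is 1.44 Å long (0.91), C4-C5 is 2.64 Å long (0.04), C2-O9 is 2.22 Å long (0.06). At 74% of that stretch the path is not yet at its end: the energy there lies 73.1 kcal/mol above the minimum at the product end of the path. The step has a reaction energy of -9.1 kcal/mol in electronic energy between the minima at the two ends of the path at B3LYP-D3(BJ)/def2-SVP in the gas phase.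

Do the four bonds change together or one after the other? The blind forecast that the path would run in two stages does not hold: the path runs in one stage. As for C4-C5 and C4-O9, the forecast that C4-C5 would change before C4-O9 along the path holds: along the path C4-O9 lags behind C4-C5. And how does C4-C5 stand against the two bonds at C2? Along the path C4-C5 changes before C2-C5, and along the path C4-C5 changes before C2-O9.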